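The bonds to be made and broken are read off the two sides of the reaction as drawn: `C[C:1](C#N)=[N+:4]=[N-:2].C[C:8](C)=[N:7]C(F)(F)F>>C[C@@:1]1(C#N)[N:4]=[N:2][N:7](C(F)(F)F)[C:8]1(C)C`. As drawn, from left to right, this step is a 1,3-dipolar cycloaddition of a diazo compound to an imine.

The left side holds two molecules. The diazo compound `C[C:1](C#N)=[N+:4]=[N-:2]` carries its diazo unit on C1, with a formal positive charge drawn on N4 and a formal negative charge on the terminal N2. A methyl group and a cyano group stand on C1. The imine `C[C:8](C)=[N:7]C(F)(F)F` has its carbon-nitrogen double bond between C8 and N7; two methyl groups stand on C8, and a trifluoromethyl group stands on N7. The right side holds one molecule, `C[C@@:1]1(C#N)[N:4]=[N:2][N:7](C(F)(F)F)[C:8]1(C)C`. Two bonds form: C1-C8 joins the diazo carbon to the imine carbon, and N2-N7 joins the terminal nitrogen to the imine nitrogen. C1-N4 drops to a single bond, and C8-N7 drops to a single bond. No pair of atoms bonded on the left stands apart on the right, and neither N4 nor N2 bears a formal charge in the product. The new ring has five atoms, in the sequence C1, N4, N2, N7, C8, and three of them are nitrogen. C1 carries four different groups in the product and is drawn with a defined configuration.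

The level is B3LYP-D3(BJ)/def2-SVP in the gas phase, for geometries and harmonic frequencies too; in this class two molecules become one; for both reaction energies the reactant side's energy is taken off the product side's: a difference between the separate, relaxed molecules of the two sides. This step's reaction energy is -15.7 kcal/mol in electronic energy and -11.4 kcal/mol with zero-point energy: a correction of +4.3 kcal/mol. Zero-point energy is what vibrations hold even at absolute zero; two molecules end as one, so free motion has turned into further vibrations, and the product side holds more zero-point energy. Class aside, over 22,029 computed steps in which two molecules become one, none larger than 28 non-hydrogen atoms, +4.5 kcal/mol is the median correction, and from +3.4 kcal/mol to +5.6 kcal/mol lie four in five; for a step whose class is not counted, that gives: electronic reaction energy plus 4.5 kcal/mol, margin 1.1 kcal/mol. That count is mostly of cycloadditions, though, and a whole class of any kind can lie outside its margin. +4.9 kcal/mol is the median correction of 68 counted steps of this one class; four in five of them lie from +4.3 kcal/mol to +5.5 kcal/mol; the step told here stands at the lower end of that range. The class's rule gives a further step's reaction energy with zero-point energy as its electronic reaction energy plus 4.9 kcal/mol, give or take 0.6 kcal/mol, that range's farthest reach from its median; neither margin says how accurate a reaction energy is at this level: each measures the spread of the correction. This step by the coarser rule: -11.2 kcal/mol, against -11.4 kcal/mol from the calculation, a gap of 0.2 kcal/mol, inside that rule's margin of 1.1 kcal/mol. With the class's median instead, -15.7 kcal/mol plus 4.9 kcal/mol makes -10.8 kcal/mol, 0.6 kcal/mol away from the computed -11.4 kcal/mol, inside the class's margin of 0.6 kcal/mol; here the coarser rule comes nearer.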